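In `c1ccc([C:1]#[N+:9][CH2-:8])cc1` the carbon C1 bears a phenyl ring and is tied to the positively charged N9, which in turn holds the negatively charged methylene carbon C8. In `FC(F)(F)[C:4]#[CH:3]` the alkyne carbon C4 carries the trifluoromethyl group and C3 carries a hydrogen. To reach `FC(F)(F)[C:4]1=[CH:3][C:1](c2ccccc2)=[N:9][CH2:8]1`, C1-C3 forms and C8-C4 forms, so a five-membered ring closes. C3-C4 drops to a double bond and C1-N9 drops to a double bond.

How high should the climb be? The forecaster reasoned that this dipole would be very reactive and cheap to bend. It reasoned that the trifluoromethyl group should make the alkyne a good acceptor, so a low barrier was expected. The forecaster thought that joining the methylene end to the substituted alkyne carbon would be the less natural pairing (probably a mistake, as this dipole usually pairs that way with acceptors), and that this should add something to the barrier.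

How much energy should be set free? The forecaster argued that two pi bonds would be traded for two sigma bonds and that the charge separation would vanish. It expected a conjugated product and a strongly negative reaction energy.

A convention comes before any value: unless something else is named, an energy here is an electronic energy at ωB97M-V/def2-TZVP on geometries from B3LYP-D3(BJ)/def2-SVP in the gas phase, and a barrier is counted from the separated molecules. For the saddle point the calculation finds a barrier of 1.5 kcal/mol in electronic energy above the separated molecules at ωB97M-V/def2-TZVP//B3LYP-D3(BJ)/def2-SVP in the gas phase. On the height of the climb, the blind forecast of 9.0 kcal/mol for the barrier in electronic energy above the separated molecules at ωB97M-V/def2-TZVP//B3LYP-D3(BJ)/def2-SVP in the gas phase lies 7.5 kcal/mol over the calculated value. The blind forecast of -72.0 kcal/mol for the reaction energy in electronic energy between the separate, relaxed molecules of the two sides at ωB97M-V/def2-TZVP//B3LYP-D3(BJ)/def2-SVP in the gas phase lies 31.6 kcal/mol over the calculated value.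

What does the same saddle point look like in other kinds of energy? Zero-point energy is the vibrational energy that a molecule keeps even in its lowest state. Once it is included, going from electronic energy to electronic energy with zero-point energy at B3LYP-D3(BJ)/def2-SVP in the gas phase moves the barrier, counted from the separated molecules, by 0.7 kcal/mol, which counts as about the same. For the enthalpy, going from electronic energy to enthalpy at B3LYP-D3(BJ)/def2-SVP in the gas phase moves the barrier, counted from the separated molecules, by 0.6 kcal/mol, which counts as about the same.

What about the free energy? With harmonic modes, the same saddle point stands at a barrier of 13.0 kcal/mol in free energy (harmonic, 1 atm) above the separated molecules at ωB97M-V/def2-TZVP//B3LYP-D3(BJ)/def2-SVP in the gas phase. Treating the low modes after Grimme gives a barrier of 14.6 kcal/mol in free energy (low modes after Grimme, 1 atm) above the separated molecules at ωB97M-V/def2-TZVP//B3LYP-D3(BJ)/def2-SVP in the gas phase.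

What remains is the standard state. With the harmonic treatment the result is a barrier of 11.1 kcal/mol in free energy (harmonic, 1 M) above the separated molecules at ωB97M-V/def2-TZVP//B3LYP-D3(BJ)/def2-SVP in the gas phase, and with the Grimme treatment it is a barrier of 12.7 kcal/mol in free energy (low modes after Grimme, 1 M) above the separated molecules at ωB97M-V/def2-TZVP//B3LYP-D3(BJ)/def2-SVP in the gas phase.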